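`Clc1c[n:8][c:1]([N:4]=[N+:7]=[N-:9])cn1`

Look at the drawing first. C1 sits in a six-membered ring with two ring nitrogens, and it carries the azide chain N4, N7, N9. N8 is a ring nitrogen bonded directly to C1. The chlorine stands on the ring carbon opposite C1, two bonds away from N8. The step as drawn: `Clc1c[n:8][c:1]([N:4]=[N+:7]=[N-:9])cn1>>Clc1c[n:8]2[n:9][n:7][n:4][c:1]2cn1`. The step drawn here, read from left to right, is an azide-tetrazole ring closure. N8-N9 is the one bond drawn as new. The product has a five-membered ring fused to the six-membered one. The formal charges drawn on N7 and N9 are gone on the right-hand side.

Now what one would guess from that alone. The forecaster pictured the azide bending at N7 and rotating until N9 reaches the lone pair on N8. It reasoned that the bending would cost energy before the new bond could pay it back. The forecaster thought the chlorine and the ring would make N8 a poorer nucleophile, and that should raise the barrier somewhat. The forecaster expected the closed ring to be a strong driving force. It argued that the chlorine would pull the balance back toward the open azide. The forecaster concluded that the closure should be mildly downhill.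

How high is the pass? One convention comes before any number: what follows is electronic energy at ωB97M-V/def2-TZVP on geometries from B3LYP-D3(BJ)/def2-SVP in the gas phase wherever nothing else is named, with each barrier counted from the reactant at its lowest located minimum. The closure has to get over a barrier in electronic energy above the reactant at its lowest located minimum at ωB97M-V/def2-TZVP//B3LYP-D3(BJ)/def2-SVP in the gas phase that comes to 22.2 kcal/mol. The blind forecast of 21.0 kcal/mol for the barrier in electronic energy above the reactant at its lowest located minimum at ωB97M-V/def2-TZVP//B3LYP-D3(BJ)/def2-SVP in the gas phase lies 1.2 kcal/mol under the calculated value and counts as a hit.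

Next, the kind of energy, keeping one saddle point and going up the ladder one rung at a time. The first rung is a barrier in electronic energy with zero-point energy above the reactant at its lowest located minimum at ωB97M-V/def2-TZVP//B3LYP-D3(BJ)/def2-SVP in the gas phase that comes to 21.6 kcal/mol. The ladder continues with a barrier in enthalpy above the reactant at its lowest located minimum at ωB97M-V/def2-TZVP//B3LYP-D3(BJ)/def2-SVP in the gas phase that comes to 21.0 kcal/mol. Then comes a barrier in free energy (harmonic, 1 atm) above the reactant at its lowest located minimum at ωB97M-V/def2-TZVP//B3LYP-D3(BJ)/def2-SVP in the gas phase that comes to 22.6 kcal/mol. Handling the soft vibrations differently brings a barrier in free energy (low modes after Grimme, 1 atm) above the reactant at its lowest located minimum at ωB97M-V/def2-TZVP//B3LYP-D3(BJ)/def2-SVP in the gas phase that comes to 22.3 kcal/mol.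

Standard state just names the reference a free energy refers to: a fixed pressure for a gas, a fixed molar concentration for a dissolved species. Switching that reference gives a barrier in free energy (harmonic, 1 M) above the reactant at its lowest located minimum at ωB97M-V/def2-TZVP//B3LYP-D3(BJ)/def2-SVP in the gas phase that comes to 22.6 kcal/mol. With the Grimme treatment it gives a barrier in free energy (low modes after Grimme, 1 M) above the reactant at its lowest located minimum at ωB97M-V/def2-TZVP//B3LYP-D3(BJ)/def2-SVP in the gas phase that comes to 22.3 kcal/mol.

Now the electronic method, with the structures left alone. Keeping the structures of the saddle point and of the minima on both sides as B3LYP-D3(BJ)/def2-SVP gave them, the barrier in electronic energy above the reactant at its lowest located minimum in the gas phase is 23.2 kcal/mol at B3LYP-D3(BJ)/def2-SVP, 20.7 kcal/mol at B3LYP/6-31G(d), 20.1 kcal/mol at B3LYP-D3(BJ)/6-31G(d), 23.2 kcal/mol at PBE0-D3(BJ)/def2-SVP and 22.2 kcal/mol at ωB97M-V/def2-TZVP. Each alternative can also be read as a shift. Set against B3LYP-D3(BJ)/def2-SVP, B3LYP/6-31G(d)//B3LYP-D3(BJ)/def2-SVP lowers the barrier, counted from the reactant at its lowest located minimum, by 2.5 kcal/mol, both in electronic energy in the gas phase. Set against B3LYP-D3(BJ)/def2-SVP, B3LYP-D3(BJ)/6-31G(d)//B3LYP-D3(BJ)/def2-SVP lowers the barrier, counted from the reactant at its lowest located minimum, by 3.1 kcal/mol, both in electronic energy in the gas phase. Set against B3LYP-D3(BJ)/def2-SVP, PBE0-D3(BJ)/def2-SVP//B3LYP-D3(BJ)/def2-SVP moves the barrier, counted from the reactant at its lowest located minimum, by 0.0 kcal/mol, which counts as about the same, both in electronic energy in the gas phase.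

Solvent goes last, with two continuum models for each of two media. Going from the gas phase to a conductor-like polarizable continuum model of toluene at B3LYP-D3(BJ)/def2-SVP, in electronic energy, moves the barrier, counted from the reactant at its lowest located minimum, by 0.7 kcal/mol, which counts as about the same. Going from the gas phase to the SMD (solvation model based on density) continuum model of toluene at B3LYP-D3(BJ)/def2-SVP, in electronic energy, lowers the barrier, counted from the reactant at its lowest located minimum, by 1.4 kcal/mol. Going from the gas phase to a conductor-like polarizable continuum model of acetonitrile at B3LYP-D3(BJ)/def2-SVP, in electronic energy, lowers the barrier, counted from the reactant at its lowest located minimum, by 1.3 kcal/mol. Going from the gas phase to the SMD (solvation model based on density) continuum model of acetonitrile at B3LYP-D3(BJ)/def2-SVP, in electronic energy, lowers the barrier, counted from the reactant at its lowest located minimum, by 2.2 kcal/mol.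

Where does the step lead? The path ends on a reaction energy of -0.6 kcal/mol in electronic energy between the minima at the two ends of the path at ωB97M-V/def2-TZVP//B3LYP-D3(BJ)/def2-SVP in the gas phase. The separate molecules give a reaction energy of -0.6 kcal/mol in electronic energy between the separate, relaxed molecules of the two sides at ωB97M-V/def2-TZVP//B3LYP-D3(BJ)/def2-SVP in the gas phase. The calculation also holds a reaction energy of 5.5 kcal/mol in electronic energy between the minima at the two ends of the path at B3LYP-D3(BJ)/def2-SVP in the gas phase. The blind forecast of -3.0 kcal/mol for the reaction energy in electronic energy between the separate, relaxed molecules of the two sides at ωB97M-V/def2-TZVP//B3LYP-D3(BJ)/def2-SVP in the gas phase lies 2.4 kcal/mol under the calculated value.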